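`FC(F)(F)[C:9]([CH:7]=[CH2:2])=[CH2:4].O=C1C=CC(=O)[CH:8]=[C:6]1Cl`

Start with the drawings. The quinone `O=C1C=CC(=O)[C:6](Cl)=[CH:8]1` has a chlorine on C6 and a hydrogen on C8, its neighbour in the ring, and these two carbons each take a new bond. On the diene side the group that is changed sits on C9, an inner carbon that takes no new bond of its own. C9 stands next to C4 and C7. C4 is the methylene end that joins C6, while C2 at the other end joins C8. The trifluoromethyl member uses the diene `[CH2:2]=[CH:7][C:9](=[CH2:4])C(F)(F)F`, the fluoro member uses the diene `[CH2:2]=[CH:7][C:9](=[CH2:4])F`, and both share the quinone. In each case C2-C8 and C4-C6 form, the reacting atoms make a ring of six atoms, and the transition state is endo.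

From these structures the forecaster reasoned that fluorine would pull electrons through the sigma bonds and give some back through its lone pairs. It expected the trifluoromethyl group to withdraw with nothing given back and to leave a poorer diene. It expected the larger group to get in the way near the chlorine on C6 as well. The forecaster concluded that the fluoro member would have the lower barrier and guessed at the size of the gap.

Barriers are counted from the separated molecules; unless something else is named they are given in electronic energy, in the gas phase, at ωB97M-V/def2-TZVP//B3LYP-D3(BJ)/def2-SVP. The blind forecast that the fluoro member would have the lower barrier does not hold: the barrier in electronic energy above the separated molecules at ωB97M-V/def2-TZVP//B3LYP-D3(BJ)/def2-SVP in the gas phase for the trifluoromethyl member, 13.3 kcal/mol, is lower than that for the fluoro member, 15.9 kcal/mol. The size of the gap: the blind forecast of 2.5 kcal/mol for the gap by which the fluoro member would lie below the other, both barriers taken in electronic energy above the separated molecules at ωB97M-V/def2-TZVP//B3LYP-D3(BJ)/def2-SVP in the gas phase, came out 5.1 kcal/mol too large. In the calculation, the barrier in electronic energy above the separated molecules at ωB97M-V/def2-TZVP//B3LYP-D3(BJ)/def2-SVP in the gas phase of the trifluoromethyl member lies 2.6 kcal/mol below that of the fluoro member. For the level used to find the geometries, the barrier in electronic energy above the separated molecules at B3LYP-D3(BJ)/def2-SVP in the gas phase for the trifluoromethyl member, 6.2 kcal/mol, is lower than that for the fluoro member, 9.3 kcal/mol.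

The step ends in the adducts `O=C1C=CC(=O)[C@]2(Cl)CC(C(F)(F)F)=CC[C@H]12` and `O=C1C=CC(=O)[C@]2(Cl)CC(F)=CC[C@H]12`. For the whole step, the reaction energy in electronic energy between the separate, relaxed molecules of the two sides at ωB97M-V/def2-TZVP//B3LYP-D3(BJ)/def2-SVP in the gas phase for the fluoro member, -45.1 kcal/mol, is higher than that for the trifluoromethyl member, -48.0 kcal/mol.

Now the transition states themselves. By bond order is meant the Wiberg bond order in the IAO basis, by charge the IAO charge, at B3LYP-D3(BJ)/def2-SVP. The transition state is early in both members. The group stands on C9, next to C4. The bonds to ask about are C4-C6 and then C2-C8, along with the charges on the atoms that react. The two members are about the same in the share of its change in bond order that C2-C8 has made, the share of its change in bond order that C4-C6 has made, the charge on C2, the charge on C8 and the charge on C6, all at the transition state. That leaves C4 itself, the methylene end beside the changed group. The charge on C4 at the transition state of the fluoro member, -0.29 e, is more negative than that at the transition state of the trifluoromethyl member, -0.24 e.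

Does the charge on C4 go along with the barrier here?

In this pair the lower barrier in electronic energy above the separated molecules at ωB97M-V/def2-TZVP//B3LYP-D3(BJ)/def2-SVP in the gas phase goes with the less negative charge on C4 at the transition state.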